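Let us put the step on the board and keep the pen on the structures for a while: `N#CC[N:8]=[N+:6]=[N-:2].C[C:1]#[C:5]c1ccco1>>C[c:1]1[n:2][n:6][n:8](CC#N)[c:5]1-c1ccco1`. The forecaster reasoned that the cyanomethyl group on N8 would pull electron density out of the azide. It expected the ends of the dipole to become more electrophilic and its accepting orbital to sink, and that should ease the barrier somewhat.

As drawn, from left to right, this step is a 1,3-dipolar cycloaddition of an azide to an alkyne. Partner A is `N#CC[N:8]=[N+:6]=[N-:2]`, which bears N2, N6 and N8, and partner B is `C[C:1]#[C:5]c1ccco1`, which bears C1 and C5. Two bonds form: N8-C5 and N2-C1. C5 bears the furan ring, C1 bears the methyl group and N8 bears the cyanomethyl group. The product carries a five-membered ring, and we can count its atoms on the board.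

Back to the forecaster, who moved on to the alkyne. It expected the furan ring on C5 to donate into the alkyne by conjugation, which should raise the donor orbital of the alkyne and should suit an electron-poor azide. The forecaster also thought that the furan ring would give up part of its conjugation with the forming ring. It judged that the methyl group on C1 would add a mild cost. The forecaster assumed that an internal alkyne would react less readily than a terminal one. The forecaster inferred a barrier above the complex of the two partners from all of these effects at once.

For the transition state, the forecaster mistook N2 for the more nucleophilic end of the dipole, which in an azide is the substituted nitrogen, here N8. It expected C1 to be the more open of the two carbons. It expected N2-C1 to be shorter at the transition state than N8-C5. The forecaster argued that the new bonds would still be long at that point and that the azide would be only partly bent. It concluded that the transition state would be central.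

With those expectations on the board, we turn to the calculation. Before any energy, one convention goes up beside the drawing: unless something else is named, barriers are counted from the complex of the two partners and given in electronic energy, in the gas phase, at ωB97M-V/def2-TZVP//B3LYP-D3(BJ)/def2-SVP.

We begin with the frontier orbitals of the two partners. The left-hand column gets the HOMO of partner A at -7.9 eV at B3LYP-D3(BJ)/def2-SVP and the LUMO of partner A at -1.6 eV at B3LYP-D3(BJ)/def2-SVP. The right-hand column gets the HOMO of partner B at -5.9 eV at B3LYP-D3(BJ)/def2-SVP and the LUMO of partner B at -0.6 eV at B3LYP-D3(BJ)/def2-SVP. The gap from the HOMO of partner A to the LUMO of partner B at B3LYP-D3(BJ)/def2-SVP, 7.3 eV, is larger than the gap from the HOMO of partner B to the LUMO of partner A at B3LYP-D3(BJ)/def2-SVP, 4.3 eV.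

Now we follow the path from the complex onward. The path runs in one stage. We take the saddle point apart into its two distorted partners and the interaction between them. The 18.3 kcal/mol of electronic energy to distort partner A, the 10.1 kcal/mol of electronic energy to distort partner B and the electronic interaction energy of -16.3 kcal/mol between them add up to the barrier of 12.1 kcal/mol in electronic energy above the separated molecules at B3LYP-D3(BJ)/def2-SVP in the gas phase. From the complex of the two partners, the calculation arrives at a barrier of 25.9 kcal/mol at ωB97M-V/def2-TZVP//B3LYP-D3(BJ)/def2-SVP in the gas phase, in electronic energy, above the complex of the two partners. The blind forecast of 27.0 kcal/mol for the barrier in electronic energy above the complex of the two partners at ωB97M-V/def2-TZVP//B3LYP-D3(BJ)/def2-SVP in the gas phase lies 1.1 kcal/mol over the calculated value and counts as a hit. Across the whole step comes a -66.4 kcal/mol reaction energy at ωB97M-V/def2-TZVP//B3LYP-D3(BJ)/def2-SVP in the gas phase, in electronic energy, between the minima at the two ends of the path.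

Now we draw the saddle point itself, starting on the methyl side. The optimised structure has an N2-C1 distance of 2.13 Å at the transition state. The forecast of 2.15 Å for N2-C1 is 0.02 Å longer than the calculated value and counts as a hit. We move over to the furan side, where the structure has an N8-C5 distance of 2.27 Å. The forecast of 2.35 Å for N8-C5 is 0.08 Å longer than the calculated value and counts as a hit. For scale, we write the finished ring beneath them, with an N8-C5 distance of 1.37 Å at the product end of the path and an N2-C1 distance of 1.36 Å.

To place the saddle point along the path, we need one more convention: by bond order is meant the Wiberg bond order in the IAO basis, by charge the IAO charge, at B3LYP-D3(BJ)/def2-SVP. The new contacts carry an N8-C5 bond order of 0.23 at the transition state and an N2-C1 bond order of 0.31. The old framework stands at an N6-N2 bond order of 2.12 and a C5-C1 bond order of 2.38. N8-C5 stands at 19% of its change in bond order, and N2-C1 stands at 23% of its change in bond order. At the transition state, N2-C1 and N8-C5 are about equally far along. The two forming bonds have made 21% of their change in bond order on average at the transition state. The blind forecast that the transition state would be central does not hold: the transition state is early.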